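Which bonds does the step `C[C:5](=[O:4])[SiH2:1]c1ccccc1F>>C[C:5][O:4][SiH2:1]c1ccccc1F` make and break, and what stands at its reacting atoms? The bond Si1-O4 forms and the bond Si1-C5 breaks. As drawn, from left to right, this step is a 1,2-shift of silicon from carbon to oxygen in an acylsilane. The reactant, `C[C:5](=[O:4])[SiH2:1]c1ccccc1F`, is the acylsilane: C5 is its carbonyl carbon, joined to O4 by a double bond and to Si1 by a single bond. In the product, `C[C:5][O:4][SiH2:1]c1ccccc1F`, O4 stands between Si1 and C5, with a single bond to each. C5-O4 drops to a single bond. The product is a carbene: C5 has four bonds in the reactant, counting the double bond as two, and two in the product, with no hydrogen on it and no formal charge. C5 bears a methyl group, which is its second neighbour in the product. Si1 bears two hydrogens and a phenyl ring. That ring has a fluorine on the carbon next to the one bonded to Si1, the ortho position. Both sides are single neutral molecules, isomers of each other. Everything here is at B3LYP-D3(BJ)/def2-SVP in the gas phase, the geometries and harmonic frequencies too; the class is one in which one molecule becomes another; both reaction energies are taken between the reactant and the product, each at its lowest located minimum, the reactant side's energy being taken off the product side's; each species counts as an ideal gas at 1 atm, 298.15 K. A correction of -1.9 kcal/mol leads from this step's reaction energy of 34.3 kcal/mol in electronic energy to 32.4 kcal/mol in free energy. By itself the entropy term is -1.2 kcal/mol: no molecule is gained or lost, so little free motion is traded for vibration or back; zero-point energy and thermal enthalpy make up the other -0.7 kcal/mol of the correction. For the 14,077 computed steps of whatever class in which one molecule becomes another, the largest with 26 non-hydrogen atoms, the corrections centre on a median of 0.0 kcal/mol, with four in five between -1.7 kcal/mol and +2.8 kcal/mol; a step of an unknown class can go by its electronic reaction energy alone, give or take 2.8 kcal/mol. Counting this class alone, 105 steps give a median correction of -0.8 kcal/mol, four in five between -1.5 kcal/mol and -0.1 kcal/mol; the step told here stands under that range. On a further step of the class the estimate of the reaction energy in free energy is its electronic reaction energy less 0.8 kcal/mol, give or take 0.7 kcal/mol, as far as that range reaches from the median; neither margin says how accurate a reaction energy is at this level: each measures the spread of the correction. On this step the coarser rule adds nothing: 34.3 kcal/mol against 32.4 kcal/mol computed, 1.9 kcal/mol apart, inside the coarser rule's margin of 2.8 kcal/mol. The class's rule yields 34.3 kcal/mol less 0.8 kcal/mol, that is 33.5 kcal/mol, and leaves 1.1 kcal/mol to the computed 32.4 kcal/mol: outside the class's margin of 0.7 kcal/mol; here the class's rule comes nearer.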